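Look at what the drawing asks of you, `CC(=O)[C:9]1=[CH:6][CH2:1][CH2:10][CH:7]=[C:12]1C.[CH2:5]=[CH2:13]>>CC(=O)[c:9]1[cH:6][cH:1][cH:10][cH:7][c:12]1C.[CH3:5][CH3:13]`: H1-C1 and C10-H10 have to break, and H1-C5 and H10-C13 have to form. The step drawn here, read from left to right, is a transfer of two hydrogens from a dihydroarene to an alkene, drawn as one step. Partner A is `CC(=O)[C:9]1=[CH:6][CH2:1][CH2:10][CH:7]=[C:12]1C`, which bears C1, H1, H10, C6, C7, C9, C10 and C12, and partner B is `[CH2:5]=[CH2:13]`, which bears C5 and C13.

What sits around the reacting atoms? Partner A has a six-membered ring. In that ring C1 and C10 are neighbours, and each carries one of the hydrogens that has to leave. C1 is bonded to C6 and C10 to C7. C6 is double-bonded to C9, which bears the acetyl group, and C7 is double-bonded to C12, which bears the methyl group. On the other side, C5 and C13 are the two carbons of the double bond in partner B. H1 has to land on C5 and H10 on C13, and C5-C13 drops to a single bond.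

So you have three questions. Do the hydrogens cross in separate stages or in a single passage? How far has each bond come at the saddle point? Which way does charge move?

Take the passage. The path runs in one stage.

Now the geometry. The ring starts with H1-C1 at 1.11 Å at the reactant end of the path and C10-H10 at 1.10 Å. The saddle point shows lengths of 1.45 Å for H1-C5 and 1.49 Å for H10-C13 and 1.31 Å for H1-C1 and 1.28 Å for C10-H10 at the transition state. The two new bonds finish with H1-C5 at 1.10 Å at the product end of the path and H10-C13 at 1.10 Å.

How far has each bond come? The charges are IAO charges and the bond orders are of Wiberg's kind, in the IAO basis, at B3LYP-D3(BJ)/def2-SVP. On partner A, along the path H1-C1 and C10-H10 change together, and on partner B, along the path H1-C5 and H10-C13 change together. At the transition state, H1-C1 and C10-H10 are about equally far along, and H1-C5 and H10-C13 are about equally far along at the transition state.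

Where does that put the saddle point between the two ends? On average the four forming and breaking bonds stand at 40% of their change in bond order at the transition state, and the transition state is early.

Which partner gives electrons? Partner A has given up 0.08 e of charge at the transition state, and partner B has taken up 0.08 e of charge at the transition state.

How high is the climb? Unless the sentence names something else, read every energy as electronic energy at B3LYP-D3(BJ)/def2-TZVP on geometries from B3LYP-D3(BJ)/def2-SVP in the gas phase and every barrier as measured from the separated molecules. In the calculation, level after level on the same structures (the saddle point and the minima on both sides, from B3LYP-D3(BJ)/def2-SVP), the barrier in electronic energy above the separated molecules in the gas phase reads 22.9 kcal/mol at B3LYP-D3(BJ)/def2-SVP, 29.8 kcal/mol at B3LYP/6-31G(d), 22.8 kcal/mol at PBE0-D3(BJ)/def2-TZVP, 34.5 kcal/mol at ωB97M-V/def2-TZVP and 27.1 kcal/mol at B3LYP-D3(BJ)/def2-TZVP.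

Does a surrounding medium change the climb? The barrier, counted from the separated molecules, moves by 0.0 kcal/mol on the way from the gas phase into the SMD (solvation model based on density) continuum model of acetonitrile, at B3LYP-D3(BJ)/def2-SVP, in electronic energy: the two values count as about the same.

And where does the step end? You arrive at a -41.8 kcal/mol reaction energy at B3LYP-D3(BJ)/def2-TZVP//B3LYP-D3(BJ)/def2-SVP in the gas phase, in electronic energy, between the separate, relaxed molecules of the two sides.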